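In `C/[N:1]=[CH:4]/C.C#[C:6][CH2:5][NH2:3]>>[NH:3]=[CH2:5].C#[C:6][CH:4](C)[NH:1]C`, the imine carbon C4 carries a methyl group and the imine nitrogen N1 carries another. In the second molecule, the methylene carbon C5 stands between the amine nitrogen N3 and the alkyne carbon C6, and H3 is bonded to N3. Two bonds form, C6-C4 and H3-N1. Two bonds break, C5-C6 and N3-H3. Meanwhile C5-N3 rises to a double bond and C4-N1 drops to a single bond. The pieces that leave are the imine `C=N` and the amine `C#CC(C)NC`.

What would one foresee from these structures alone? The forecaster reasoned that H3, N3, C5, C6, C4 and N1 would lie in one ring and that the path would therefore run in one stage through one saddle. It reasoned that N3 would push electron density into C5-C6 as H3 left and that the alkyne would stabilise a carbanion-like fragment at C6. It reasoned that protonation of N1 would make C4 electrophilic. The forecaster expected both effects to put the hydrogen in front of the carbon skeleton, with the N3-H3 change running before C6-C4 formation. The forecaster expected a central transition state since bond making and bond breaking should advance at both ends at once. The forecaster reasoned that breaking an unactivated carbon-carbon bond in a neutral array would be costly and that the nitrogen lone pair would ease the cost.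

For the numbers, the level is B3LYP-D3(BJ)/def2-SVP in the gas phase and the energies are given in electronic energy, unless something else is named; a barrier is counted from the complex of the two partners. The bond orders are of Wiberg's kind, in the IAO basis and the charges are IAO charges.

Where do C6-C4 and H3-N1 stand as the stretch opens? At 3% of the stretch of the path in which the bonds change the electronic energy at B3LYP-D3(BJ)/def2-SVP in the gas phase is 22.4 kcal/mol above the complex of the two partners, with C6-C4 at 2.41 Å (bond order 0.07), H3-N1 at 1.75 Å (0.10), C5-C6 at 1.51 Å (1.00), N3-H3 at 1.03 Å (0.82).

How high does the path go? The calculation gives a barrier in electronic energy above the complex of the two partners at B3LYP-D3(BJ)/def2-SVP in the gas phase that comes to 56.7 kcal/mol. Beside it stands a barrier in electronic energy above the complex of the two partners at ωB97M-V/def2-TZVP//B3LYP-D3(BJ)/def2-SVP in the gas phase that comes to 65.0 kcal/mol. The blind forecast of 37.0 kcal/mol for the barrier in electronic energy above the complex of the two partners at B3LYP-D3(BJ)/def2-SVP in the gas phase lies 19.7 kcal/mol under the calculated value.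

Where on the path does the saddle lie? The transition state comes at 48% of the stretch of the path in which the bonds change. The blind forecast that the transition state would be central holds: judged by how far the bond changes have come, the transition state is central.

Do N3-H3 and H3-N1 move as one? Along the path N3-H3 and H3-N1 change together. On the sequence, the blind forecast that N3-H3 would change before C6-C4 along the path stays open: the calculation does not settle it.

How many stages does the path have? The forecast that the path would run in one stage holds: the path runs in one stage.

Where do C5-C6 and N3-H3 stand beyond the saddle? At 75% of the stretch of the path in which the bonds change the electronic energy at B3LYP-D3(BJ)/def2-SVP in the gas phase is 41.7 kcal/mol above the complex of the two partners, with C6-C4 at 1.70 Å (bond order 0.81), H3-N1 at 1.03 Å (0.78), C5-C6 at 2.07 Å (0.26), N3-H3 at 1.71 Å (0.12). The point at 75% of that stretch is not the path's end: its energy stands 34.9 kcal/mol above the minimum at the product end of the path. The calculation finds a 6.8 kcal/mol reaction energy in electronic energy between the minima at the two ends of the path at B3LYP-D3(BJ)/def2-SVP in the gas phase.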